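A: Here is the step: `COC(=O)c1ccc([C:5](=[CH2:8])/[CH:7]=[CH:1]\[CH3:4])cc1>>COC(=O)c1ccc(/[C:5]([CH3:8])=[CH:7]/[CH:1]=[CH2:4])cc1`. C5 carries the aryl ring, which bears the ester group para to C5, and a methylene end, C8. C7 links C5 to C1, and C1 bears the methyl carbon C4.

B: Which bonds must change?

A: H4 leaves C4 and goes to C8, so H4-C4 breaks and H4-C8 forms. C4-C1 rises to a double bond, and C7-C5 rises to a double bond as well. C1-C7 drops to a single bond, and C5-C8 drops to a single bond. As drawn, from left to right, this step is a [1,5]-sigmatropic hydrogen shift.

B: What would one expect of the barrier from the structures alone?

A: The forecaster reasoned that the cyclic transition state would only partly repay the breaking carbon-hydrogen bond. It reasoned that the reactant would also pay to reach a methyl-inward conformation from its lowest conformer. The aryl group should lower the barrier slightly against the parent diene.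

B: And the energy of the product?

A: The forecaster reasoned that the product would gain from its more substituted internal double bond. It expected the product to shed the cis methyl arrangement of the reactant. The aryl conjugation should stay comparable on both sides. The step should run mildly downhill.

B: How high does the saddle point lie?

A: Unless something else is named, an energy here is an electronic energy at ωB97M-V/def2-TZVP on geometries from B3LYP-D3(BJ)/def2-SVP in the gas phase and a barrier is counted from the reactant at its lowest located minimum. The calculation gives this step a 36.8 kcal/mol barrier at ωB97M-V/def2-TZVP//B3LYP-D3(BJ)/def2-SVP in the gas phase, in electronic energy, above the reactant at its lowest located minimum. As to the barrier, the blind forecast of 36.0 kcal/mol for the barrier in electronic energy above the reactant at its lowest located minimum at ωB97M-V/def2-TZVP//B3LYP-D3(BJ)/def2-SVP in the gas phase lies 0.8 kcal/mol under the calculated value and counts as a hit.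

B: Can the count start elsewhere?

A: Yes. The path offers a starting point of its own, with a 37.0 kcal/mol barrier at ωB97M-V/def2-TZVP//B3LYP-D3(BJ)/def2-SVP in the gas phase, in electronic energy, above the minimum at the reactant end of the path.

B: What do other levels make of the same saddle point?

A: With the saddle point and the minima on both sides kept as optimised at B3LYP-D3(BJ)/def2-SVP, the barrier in electronic energy above the reactant at its lowest located minimum in the gas phase comes to 32.6 kcal/mol at B3LYP-D3(BJ)/def2-SVP, 31.5 kcal/mol at PBE0-D3(BJ)/def2-TZVP, 35.2 kcal/mol at ωB97X-D/def2-SVP and 36.8 kcal/mol at ωB97M-V/def2-TZVP.

B: And the shift against the level that produced the geometries?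

A: Set against B3LYP-D3(BJ)/def2-SVP, ωB97X-D/def2-SVP//B3LYP-D3(BJ)/def2-SVP raises the barrier, counted from the reactant at its lowest located minimum, by 2.6 kcal/mol; both barriers are in electronic energy in the gas phase.

B: Where does the step lead?

A: The path ends with a 0.9 kcal/mol reaction energy at ωB97M-V/def2-TZVP//B3LYP-D3(BJ)/def2-SVP in the gas phase, in electronic energy, between the minima at the two ends of the path. Beside it stands a 0.0 kcal/mol reaction energy at B3LYP-D3(BJ)/def2-SVP in the gas phase, in electronic energy, between the minima at the two ends of the path. The step also carries a -2.1 kcal/mol reaction energy at ωB97M-V/def2-TZVP//B3LYP-D3(BJ)/def2-SVP in the gas phase, in electronic energy, between the reactant and the product, each at its lowest located minimum. The blind forecast of -3.0 kcal/mol for the reaction energy in electronic energy between the reactant and the product, each at its lowest located minimum at ωB97M-V/def2-TZVP//B3LYP-D3(BJ)/def2-SVP in the gas phase lies 0.9 kcal/mol under the calculated value and counts as a hit.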